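The bonds to be made and broken are read from the labelled atoms of `CC(C)(C)[CH:4]=[C:6]=O.O=[C:8]=[CH:1]F>>CC(C)(C)[C@@H:4]1[C:6](=O)[C@@H:1](F)[C:8]1=O`. The step drawn here, read from left to right, is a [2+2] cycloaddition of two ketenes to a cyclobutane-1,3-dione. The molecule on the left, `CC(C)(C)[CH:4]=[C:6]=O`, is tert-butylketene: C4 carries one hydrogen atom and a tert-butyl group and is doubly bonded to C6, and C6 is in turn doubly bonded to an oxygen atom. Its partner, `O=[C:8]=[CH:1]F`, is fluoroketene, built in the same way: C1 carries one hydrogen atom and one fluorine atom and is doubly bonded to C8, and C8 is in turn doubly bonded to an oxygen atom. C6 and C8 are therefore the central carbons of the two ketenes, each with two double bonds and no substituent, whereas C4 and C1 are the substituted ends. Two bonds form, C4-C8 and C6-C1, and each of them joins the substituted end of one ketene to the central carbon of the other. C4-C6 drops to a single bond, and C1-C8 drops to a single bond. Neither of these two links is severed, and no atom leaves either molecule, so every atom of both ketenes reappears in the one product. The two carbon-oxygen double bonds stand unchanged on both sides of the arrow. What is new in `CC(C)(C)[C@@H:4]1[C:6](=O)[C@@H:1](F)[C:8]1=O` is a four-membered carbocycle, running C4, C6, C1, C8, in which the two carbonyl carbons C6 and C8 face each other across the ring, while C4 and C1 are now drawn as stereocentres with a defined configuration. In this class two molecules meet at the saddle point; level, geometries and harmonic frequencies: B3LYP-D3(BJ)/def2-SVP, gas phase; both barriers count from the separated molecules. Zero-point energy is what a molecule's vibrations keep at absolute zero; a barrier takes in its change from starting point to saddle point. 2.9 kcal/mol in electronic energy, 4.5 kcal/mol with zero-point energy: a correction of +1.6 kcal/mol. In the 99 reactions counted for this class the median correction is +1.2 kcal/mol, four in five from +0.7 kcal/mol to +1.7 kcal/mol. What to try on a further reaction of the class: add 1.2 kcal/mol, allow a margin of 0.5 kcal/mol; at least four cases in five stayed inside that. Here: 2.9 kcal/mol plus 1.2 kcal/mol makes 4.1 kcal/mol, against 4.5 kcal/mol computed: 0.4 kcal/mol apart, inside the margin.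

How often such an estimate holds was counted on some computed cases of the class; for further cases it may hold less often.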